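`C/[N+:7]([CH2-:5])=[CH:4]\C#N.C/[CH:6]=[CH:1]/[N+](=O)[O-]>>C[N:7]1[CH2:5][C@@H:6](C)[C@H:1]([N+](=O)[O-])[C@@H:4]1C#N`

`C/[N+:7]([CH2-:5])=[CH:4]\C#N.C/[CH:6]=[CH:1]/C#N>>C[N:7]1[CH2:5][C@H:6](C)[C@@H:1](C#N)[C@H:4]1C#N`

One class holds both reactions shown: taken from left to right as drawn, either one is a 1,3-dipolar cycloaddition of an azomethine ylide to an alkene.

The single change between the two structures is the group on C1: the nitro member carries a nitro group there, the cyano member a cyano group. On the left-hand side each reaction has two separate molecules. One is the same azomethine ylide in both members, with a methylene end C5 bearing the formal negative charge, a positively charged N7 bearing a methyl group, and C4, joined to N7 by a double bond and bearing a cyano group of its own. The other is an alkene with the double bond C1-C6, a methyl group on C6 and the changed group on C1. On the right-hand side each reaction has one molecule, built on a five-membered ring of N7, C5, C6, C1 and C4. Two bonds are new there: C4-C1 and C5-C6. C1-C6 drops to a single bond, and the double bond between the nitrogen and its cyano-bearing carbon is single in the product. No bond breaks. The formal charges on C5 and N7 are gone. The changed group stands on C1 on both sides, an atom of the new bond C4-C1 and of C1-C6, and in the ring it is next to C4 and C6.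

Lower means further towards the negative; at 1.0 kcal/mol or less apart, two reaction energies are too close to call; the reaction energies compared are electronic ones, for the gas phase; right-hand side less left-hand side, taken between the separate, relaxed molecules of the two sides: that is either member's reaction energy; reactants and products keep the structures optimised at B3LYP-D3(BJ)/def2-SVP, at whichever level their energy is computed. The nitro member has a reaction energy of -56.8 kcal/mol at M06-2X/def2-TZVP, the cyano member one of -55.3 kcal/mol; the two differ by 1.5 kcal/mol, with the nitro member the lower. At ωB97M-V/def2-TZVP the nitro member shows a reaction energy of -61.9 kcal/mol, the cyano member one of -60.3 kcal/mol; the nitro member's reaction energy is the lower of the two, by 1.6 kcal/mol. Subtracting the nitro member's reaction energy from the cyano member's gives the energy of a formal exchange: the cyano member's reaction forwards, the nitro member's backwards. From M06-2X/def2-TZVP to ωB97M-V/def2-TZVP, -5.1 kcal/mol is the shift of the nitro member's reaction energy and -5.0 kcal/mol that of the cyano member's; that takes the difference from +1.5 kcal/mol to +1.6 kcal/mol: a change of 0.1 kcal/mol. The count for this class covers 603 pairs built from 487 reactions: one reaction energy shifts by 4.4 kcal/mol and a pair's difference by 0.3 kcal/mol (median sizes); in eight pairs out of ten the difference changes by 0.7 kcal/mol at most; a lower member is named at M06-2X/def2-TZVP in 473 pairs; at ωB97M-V/def2-TZVP that member stays lower in 445, gives way in none, and the call is too close in 28; the pairs counted for the class include this pair. Looking ahead to the next pair of this class, no correction is applied: the difference at M06-2X/def2-TZVP is taken over at ωB97M-V/def2-TZVP, and eight times out of ten that misses by 0.7 kcal/mol or less; of the 473 ranked pairs the ranking survives in 445; a difference changes by 0.3 kcal/mol in the median, a reaction energy on its own shifts by 4.4 kcal/mol: at least twice as much; the accuracy of either level is not what these counts test. This pair's own difference changes by 0.1 kcal/mol between the two settings, within the rule's 0.7 kcal/mol; the ranking is the same both times: the nitro member lies lower at M06-2X/def2-TZVP and at ωB97M-V/def2-TZVP.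

How often such an estimate holds was counted on some computed cases of the class; for further cases it may hold less often.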